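Trust nothing that the drawing does not show, and start with the drawing. The step as drawn is `CC(=O)N(C)[C:1](=[CH2:4])[CH2:2][N:5]=[N+:3]=[N-:6]>>CC(=O)N(C)[C:1]([CH2:4][N:6]=[N+:3]=[N-:5])=[CH2:2]`. C1 carries an amide nitrogen, and that nitrogen holds a methyl group and an acetyl group. C1 is also bonded to two carbons: C4, a methylene end joined by a double bond, and C2, a methylene group joined by a single bond. C2 holds the azide group through N5. The azide runs from N5 through the central N3 to the terminal N6. On the right-hand side the azide sits on C4 instead, now through N6, and the amide nitrogen stays on C1 throughout. Read side by side, the two drawings demand this: N6-C4 forms, N5-C2 breaks, C1-C4 drops to a single bond, and C2-C1 rises to a double bond. The three nitrogens stay in one chain on both sides.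

The step drawn here, read from left to right, is a [3,3]-sigmatropic shift of an allylic azide (Winstein rearrangement). The molecules on the two sides of this step are the same, though atoms have changed places: the step is degenerate.

Numbers need terms, and a sceptic asks for those ahead of any figure. For what comes, the level is B3LYP-D3(BJ)/def2-SVP in the gas phase, the energies are given in electronic energy and a barrier is counted from the minimum at the reactant end of the path, unless something else is named. For the bonds, bond orders are Wiberg bond orders in the IAO basis.

Four atoms now need watching: N6 and C4 on one side, N5 and C2 on the other. Take a point on the way up. What joins N6 to C4 there, and what still holds N5 to C2? At 25% of the stretch of the path in which the bonds change, the electronic energy at B3LYP-D3(BJ)/def2-SVP in the gas phase is 17.6 kcal/mol above the minimum at the reactant end of the path, with N6-C4 at 2.36 Å (bond order 0.13), N5-C2 at 1.71 Å (0.74).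

Now the summit itself, the point that every claim about this step hangs on. Where does the transition state lie? The transition state comes at 53% of the stretch of the path in which the bonds change. How high does it stand? The calculation gives a barrier of 26.4 kcal/mol at B3LYP-D3(BJ)/def2-SVP in the gas phase, in electronic energy, above the minimum at the reactant end of the path. Beside it stands a barrier of 28.1 kcal/mol at ωB97M-V/def2-TZVP//B3LYP-D3(BJ)/def2-SVP in the gas phase, in electronic energy, above the minimum at the reactant end of the path. How far have the bond changes come at that saddle point? Judged by how far the bond changes have come at the transition state, 53% on average (under 40% early, over 60% late), the transition state is central; the per cent of the stretch says where it lies on the way, which is another measure. The path has a single stage.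

Then the far side, with C4 and C2 as the atoms to check. What has become of N6-C4, and what remains of N5-C2? At 100% of the stretch of the path in which the bonds change, the electronic energy at B3LYP-D3(BJ)/def2-SVP in the gas phase is 11.1 kcal/mol above the minimum at the reactant end of the path, with N6-C4 at 1.53 Å (bond order 0.88), N5-C2 at 2.69 Å (0.04). The point at 100% of that stretch is not the path's end: its energy stands 8.6 kcal/mol above the minimum at the product end of the path. The calculation finds a 2.5 kcal/mol reaction energy at B3LYP-D3(BJ)/def2-SVP in the gas phase, in electronic energy, between the minima at the two ends of the path.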